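Start with the groups on the drawn reaction, `CC(=O)[N-:8]/[N+:2](C)=[N:9]/C(F)(F)F.FC(F)(F)[C:1]#[CH:6]>>CC(=O)[N:8]1[N:2](C)[N:9](C(F)(F)F)[C:1](C(F)(F)F)=[CH:6]1`. As drawn, from left to right, this step is a 1,3-dipolar cycloaddition of an azimine to an alkyne. The chain of three nitrogens carries a different group at each position. N8, at one end, bears an acetyl group, with the carbonyl carbon bonded straight to this nitrogen, and it also bears the formal negative charge. N2, in the middle, bears a methyl group and the formal positive charge. N9, at the other end, bears a trifluoromethyl group and is drawn with a double bond to N2, while N2 and N8 are joined by a single bond. The alkyne has two unlike ends as well: C1 bears a trifluoromethyl group and C6 bears a hydrogen atom. The two outer nitrogens are the atoms that meet the alkyne, and each end of the triple bond takes one of them. Two bonds form. The new bond N9-C1 joins the two atoms that each bear a trifluoromethyl group, and the new bond N8-C6 joins the acetyl-bearing nitrogen to the carbon that bears hydrogen. N9-N2 drops to a single bond, and C1-C6 drops to a double bond. The carbonyl of the acetyl group and the carbon-fluorine bonds are drawn unchanged on both sides. New in the product is a five-membered ring of three nitrogens in a row and two carbons, uncharged as drawn, in which every nitrogen has three single bonds and C1-C6 is the one double bond. Counted from the separated molecules: electronic energies, gas phase, geometries from B3LYP-D3(BJ)/def2-SVP throughout. From B3LYP-D3(BJ)/def2-SVP to B3LYP-D3(BJ)/def2-TZVP this step's barrier goes from 5.6 kcal/mol to 11.8 kcal/mol: by +6.2 kcal/mol. That move has a median of +5.2 kcal/mol in its class (255 steps computed alike) and runs from +3.7 kcal/mol to +6.3 kcal/mol in eight of ten: this step lies inside that span. For a next step of this class computed alike: add the class's median to the barrier at B3LYP-D3(BJ)/def2-SVP and allow for 1.5 kcal/mol: so near the sum came to the barrier at B3LYP-D3(BJ)/def2-TZVP in eight of ten or more of these steps. On this step itself 5.6 kcal/mol with the median added gives 10.8 kcal/mol, 1.0 kcal/mol from the 11.8 kcal/mol at B3LYP-D3(BJ)/def2-TZVP: within that allowance.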